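I start with what is drawn. One partner is `C=C(N)N`, labelled `N[C:4](N)=[CH2:2]`. C4 bears two amino groups and is doubly bonded to the methylene end C2. The other partner is `CCCO`, labelled `C[CH2:7][CH2:5]O`. C5 bears the hydroxyl group and the hydrogen H5. Its neighbour C7 bears a methyl group and the hydrogen H7.

Now the products. They are `C/[CH:7]=[CH:5]/O` and `[CH3:2][CH:4](N)N`. I list the changes. C4-H5 forms. C2-H7 forms. H5-C5 breaks. H7-C7 breaks. C5-C7 rises to a double bond. C4-C2 drops to a single bond. Two hydrogens leave adjacent carbons and land on the two ends of a double bond. The reacting atoms form a ring of six atoms at the transition state.

What would one expect from the structures alone? The forecaster reasoned that the amino lone pairs push density toward C2, so that C2 should be the nucleophilic end and C4 the electrophilic end. It reasoned that H5 should be hydridic since C5 carries the hydroxyl group. H7 was thought to turn acidic only once positive charge develops at C5. The forecaster concluded that H5 would move onto C4 as a hydride ahead of the loss of H7 from C7. It expected this difference in timing to split the path into two stages through a single transition state. The forecaster judged the products not greatly stabilised over the reactants, so the transition state should be central. For the barrier it argued that two strong bonds from carbon to hydrogen would have to stretch at once, with no metal and no strong driving force to help.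

I need conventions. For the bookkeeping of bonds, charges are IAO charges and bond orders are Wiberg bond orders in the IAO basis. For energies, what follows is electronic energy at B3LYP-D3(BJ)/def2-SVP in the gas phase wherever nothing else is named, with each barrier counted from the complex of the two partners.

I walk the path and stop at the top, with my eye on the two hydrogens, each between its old carbon and its new one. There, 46% into the stretch of the path in which the bonds change, the electronic energy at B3LYP-D3(BJ)/def2-SVP in the gas phase stands at 63.3 kcal/mol above the complex of the two partners; C4-H5 is 1.47 Å long (bond order 0.37), C2-H7 is 1.31 Å long (0.57), H5-C5 is 1.29 Å long (0.56), H7-C7 is 1.49 Å long (0.37). As for the location of the saddle point, the blind forecast that the transition state would be central holds: judged by how far the bond changes have come, the transition state is central.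

I compare the two transfers at that point. At the transition state, C2-H7 is further along than C4-H5. On the breaking side, at the transition state, H7-C7 is further along than H5-C5.

Now the sequence along the whole path. The blind forecast that C4-H5 would change before H7-C7 along the path has the numbers leaning against it: they put H7-C7 ahead, though not by enough on every measure for a firm call.

Next I look on the product side, where the question is how the four bonds to hydrogen stand. I find that 77% into the stretch of the path in which the bonds change, the electronic energy at B3LYP-D3(BJ)/def2-SVP in the gas phase stands at 40.9 kcal/mol above the complex of the two partners; C4-H5 is 1.10 Å long (bond order 0.83), C2-H7 is 1.10 Å long (0.88), H5-C5 is 1.69 Å long (0.11), H7-C7 is 1.81 Å long (0.08).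

How many stages does the path have? The blind forecast that the path would run in two stages does not hold: along the path the bonds change in one stage.

Finally the height. The top of the path corresponds to a barrier of 63.3 kcal/mol in electronic energy above the complex of the two partners at B3LYP-D3(BJ)/def2-SVP in the gas phase. A single-point check on the same geometries yields a barrier of 69.7 kcal/mol in electronic energy above the complex of the two partners at ωB97M-V/def2-TZVP//B3LYP-D3(BJ)/def2-SVP in the gas phase. On the height, the blind forecast of 43.0 kcal/mol for the barrier in electronic energy above the complex of the two partners at B3LYP-D3(BJ)/def2-SVP in the gas phase was 20.3 kcal/mol too low.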